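`COC(OC)[CH2:7][OH:4].C/[CH:9]=[N:3]/C`

How far along its path does the saddle point of this step lie, and where does that place it among the steps of its class?

At the carbinol carbon C7 of the alcohol `COC(OC)[CH2:7][OH:4]`, the groups as drawn are the hydroxyl group O4-H4, the hydrogen H7, another hydrogen, and a neighbouring acetal carbon that carries two methoxy groups. In the imine `C/[CH:9]=[N:3]/C`, C9 bears a methyl group and one hydrogen and is doubly bonded to N3, and N3 bears a methyl group of its own. No formal charge stands on any atom of either molecule. The reaction as drawn is `COC(OC)[CH2:7][OH:4].C/[CH:9]=[N:3]/C>>COC(OC)[CH:7]=[O:4].C[CH2:9][NH:3]C`.

As drawn, from left to right, this step is an uncatalysed transfer of two hydrogens from an alcohol to an imine.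

The alcohol gives up two hydrogens and the imine takes them up. H4 leaves O4 and goes to N3, and H7 leaves C7 and goes to C9. The hydrogen taken from oxygen thus ends on nitrogen, and the hydrogen taken from carbon ends on carbon. Two bonds form: H7-C9 at the imine carbon and H4-N3 at the imine nitrogen. Two bonds break: H7-C7 at the carbinol carbon and O4-H4 in the hydroxyl group. C7-O4 rises to a double bond. C9-N3 drops to a single bond.

The products as drawn are the aldehyde `COC([CH:7]=[O:4])OC` and the secondary amine `C[CH2:9][NH:3]C`. In the aldehyde, C7 keeps its remaining hydrogen and the acetal carbon with both methoxy groups. In the amine, C9 is the methylene carbon of an ethyl group, and N3 bears that ethyl group, its methyl group and the former H4.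

Counting neighbours gives the same account atom by atom. C7 has four neighbours in the alcohol and three in the aldehyde. O4 has two neighbours in the alcohol and one in the aldehyde. C9 has three neighbours in the imine and four in the amine. N3 has two neighbours in the imine and three in the amine. The two methoxy groups, the hydrogen on the acetal carbon and the two methyl groups of the imine stand unchanged on both sides of the equation.

Counted from the complex of the two partners, the energies are electronic, at B3LYP-D3(BJ)/def2-SVP in the gas phase; how far a bond has come is measured by the share made of its change in Wiberg bond order from end to end of the path.

The barrier comes to 33.0 kcal/mol, the reaction energy to +7.9 kcal/mol.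

The saddle point in numbers: H7-C9 1.53 Å (bond order 0.32), H4-N3 1.11 Å (bond order 0.66), H7-C7 1.27 Å (bond order 0.59) and O4-H4 1.46 Å (bond order 0.23).

At the saddle point the four forming and breaking bonds have come 53% of their way on the mean; its class, 38 steps computed alike, has a median of 52%, with eight of ten from 49% to 56%: this step lies inside that span.

Up to a reaction energy of +2.2 kcal/mol, their median, these steps make up the less uphill half, with saddle points at a median of 50%; the other half at 53%: in this class the bonds have come less far at the saddle points of the less uphill steps; this step is of the more uphill half.

Three classes computed alike, in the order of their median reaction energies, each with that median and with the median of how far the bonds have come at its saddle points: a gas-phase insertion of a singlet carbene into the O-H bond of a single alcohol molecule, 31 steps: -60.7 kcal/mol, 59%; a transfer of two hydrogens from formic acid to a carbonyl group, drawn as one step, 124 steps: -17.4 kcal/mol, 42%; this step's class, 38 steps: +2.2 kcal/mol, 52%.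

Within 4 points of the median of this step's class: there lie eight of ten or more of its steps, and so much a next step of the class has to allow for; less far the less uphill that next step is.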